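Let us start with what is on the board. The diene `FC(F)(F)[C:9]([CH:7]=[CH2:8])=[CH2:3]` carries a trifluoromethyl group on C9, an inner carbon; C3 and C8 are its two methylene ends, and C7 bears only hydrogen. The partner `O=C[CH:2]=[CH2:6]` has an aldehyde group on C2, while C6 is a bare methylene end.

Now we join them. C8-C2 forms and C3-C6 forms. C7-C9 rises to a double bond. C8-C7 drops to a single bond, C9-C3 drops to a single bond, and C2-C6 drops to a single bond. What we draw on the right is `O=C[C@@H:2]1[CH2:8][CH:7]=[C:9](C(F)(F)F)[CH2:3][CH2:6]1`, a cyclohexene in which the aldehyde-bearing C2 is bonded to C8. At the saddle point the reacting atoms form a ring of six; the diene is s-cis there and the approach is exo.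

We have one set of structures, saddle point and minima on both sides, all optimised at B3LYP-D3(BJ)/def2-SVP in the gas phase. Every other level we look at is a single point on those structures. So we write two questions on the board. How high is the barrier of this step? And by how much does that number differ when we keep the structures and change the level?

Here we need a convention for the energies: barriers are counted from the separated molecules; unless something else is named they are given in electronic energy, in the gas phase, at B3LYP-D3(BJ)/def2-SVP.

We take the shifts and then the barriers themselves. For the level that shares its name with the geometry's own, going from B3LYP-D3(BJ)/def2-SVP to B3LYP/6-31G(d)//B3LYP-D3(BJ)/def2-SVP, in electronic energy in the gas phase, raises the barrier, counted from the separated molecules, by 7.8 kcal/mol. For the remaining level, going from B3LYP-D3(BJ)/def2-SVP to M06-2X/6-311+G(d,p)//B3LYP-D3(BJ)/def2-SVP, in electronic energy in the gas phase, raises the barrier, counted from the separated molecules, by 5.1 kcal/mol.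

With the shifts written down, we fill in the barriers in the same order of levels: keeping the structures of the saddle point and of the minima on both sides as B3LYP-D3(BJ)/def2-SVP gave them, the barrier in electronic energy above the separated molecules in the gas phase is 8.5 kcal/mol at B3LYP-D3(BJ)/def2-SVP, 16.2 kcal/mol at B3LYP/6-31G(d) and 13.6 kcal/mol at M06-2X/6-311+G(d,p).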